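Note to self, reading the drawing: the imine `C/[N:7]=[CH:3]/c1ccccc1Cl` has a methyl group on N7, and C3 carries one hydrogen and a phenyl ring with chlorine on the ring carbon next to the point of attachment. Its partner is the amine borane `[BH3-:5][NH3+:9]`, with B5 bearing three hydrogens and a formal negative charge, and N9 bearing three hydrogens and a formal positive charge. The right side is `[BH2:5][NH2:9]` plus `C[NH:7][CH2:3]c1ccccc1Cl`. The step drawn here, read from left to right, is a transfer of two hydrogens from an amine borane to an imine.

H5 passes from B5 to C3, and H9 passes from N9 to N7. New on the product side are H5-C3 and H9-N7; gone are B5-H5 and H9-N9. C3-N7, a double bond in the imine, drops to a single bond in the amine. That amine has N7 carrying the methyl group, the former H9 and C3, and C3 is now a methylene carbon between N7 and the chlorinated ring, with two hydrogens where the imine had one. The other product is the aminoborane, with two hydrogens each on B5 and N9 and no formal charges as drawn.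

Both levels are run on one set of geometries, from B3LYP-D3(BJ)/def2-SVP; electronic energies in the gas phase are used throughout; a reaction energy is the difference between the separate, relaxed molecules of the two sides. At B3LYP-D3(BJ)/def2-SVP this step's reaction energy is -24.7 kcal/mol; at B3LYP-D3(BJ)/def2-TZVP it is -24.3 kcal/mol: a shift of +0.4 kcal/mol. Among the 127 steps counted for this class, the same change of level shifts the reaction energy by +1.1 kcal/mol in the median, by +0.5 kcal/mol to +1.8 kcal/mol in eight of ten; among those counted, this step lies under that span. For a further step of this class, add 1.1 kcal/mol to the value at B3LYP-D3(BJ)/def2-SVP, and the result estimates that step's reaction energy at B3LYP-D3(BJ)/def2-TZVP, with a margin of 0.7 kcal/mol, that span's farthest reach from its median; it is the shift's spread that the margin measures: how near either level comes to the true value is another matter. Worked on this step, -24.7 kcal/mol plus 1.1 kcal/mol makes -23.6 kcal/mol; at B3LYP-D3(BJ)/def2-TZVP the calculation gives -24.3 kcal/mol, 0.7 kcal/mol away, inside the margin; a step beyond the span's end nearer the median can still lie inside the margin, which is the span's longer side.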